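`c1(c2c(ncn1)ccc(c2)NC(C1[CH2:6][N:5]([C:3](=[O:2])[CH:4]=C)[CH2:1]1)=O)Nc1ccc(OCc2ccccc2)c(Cl)c1`

Every bond stays. The azetidine ring, the vinyl group on C3, the amide arm on the far ring carbon, the quinazoline and the benzyl ether all cross the step intact. I draw it once, for start and end alike.

`c1(c2c(ncn1)ccc(c2)NC(C1[CH2:6][N:5]([C:3](=[O:2])[CH:4]=C)[CH2:1]1)=O)Nc1ccc(OCc2ccccc2)c(Cl)c1`

I look for the moving part. It is C3-N5, the link from the carbonyl carbon to the ring nitrogen. The motion is a turn about the carbon-nitrogen bond in a tertiary amide. I label the ends before anything else. Both geometries and energies were computed with OrbMol v2 (a neural network potential). C6 and C1 trade places: C6 is on the side of O2 in the first minimum, C1 in the second minimum. C6 and C1 are alike in the drawing, so any gap between the ends comes from the shape of the rest. A forecast came first, from a forecaster who saw a note on the starting form, the drawing and the kind of step, and no number.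

The forecaster reasoned that the barrier came mainly from breaking the overlap between the lone pair on N5 and the carbonyl, with no polar surroundings to support the charge-separated ground form. It began from the figure for a simple dialkyl amide. The strained ring, it judged, weakened the amide resonance and let the nitrogen pyramidalise easily, which made the twisted form cheap. It thought the vinyl group on C3 donated into the carbonyl, competed with the nitrogen and partly compensated at the saddle. The ring pinned C1 and C6 back from O2 and C4, it argued, which left little steric strain to release on twisting. It treated the far carboxamide and the quinazoline arm as remote, and took the two ends as almost equal in energy. It settled on a barrier somewhat below its starting figure, with C3-N5 stretching at the saddle as the bond lost its double-bond character.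

Now the calculation. The scale is gas-phase electronic energy, from the starting minimum. The path climbs over a barrier of 12.3 kcal/mol. One initial conformer stands behind the barrier. On the barrier the forecaster offered 13.5 kcal/mol, which is 1.2 kcal/mol too high. End minus start comes to 0.3 kcal/mol, and the two count as level.

Next I read the axis. C3-N5 is 1.37 Å in the first minimum, 1.44 Å at the saddle and 1.37 Å in the second minimum. The guess of 1.44 Å for the axis at the saddle point met the computed value.

I follow the ring carbons. The torsion angle O2-C3-N5-C1 is about 150° in the first minimum, 50° at the saddle and about -20° in the second minimum. The torsion O2-C3-N5-C6 is about 20° in the first minimum, -51° at the saddle point and about -150° in the second minimum. At the saddle point C6 and C1 straddle the carbonyl plane and lean toward O2.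

I check the nitrogen. At the transition state the sum of the three bond angles at N5 comes to about 320°; it is 347° in the first minimum and 347° in the second minimum. Just one of the two paths over the top was computed.

I finish with the neighbours of C3. C3-C4 moves from 1.49 Å through 1.48 Å at the saddle to 1.49 Å. C3-O2 runs from 1.22 Å through 1.21 Å at the saddle point to 1.22 Å. OrbMol v2 mimics ωB97M-V with def2-TZVPD.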